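The forecaster had the drawn structures, the list of bonds that change, the level and the medium. It had no energy, no length and no bond order from any calculation. The drawn step is `O=c1o[cH:2][cH:1][cH:8][cH:6]1.c1ccc([CH:9]=[CH2:4])nc1>>O=C1O[C@H:2]2[CH:1]=[CH:8][C@@H:6]1[C@H:9](c1ccccn1)[CH2:4]2`. The step drawn here, read from left to right, is a Diels-Alder reaction of a 2-pyrone with an alkene. Partner A is `O=c1[cH:6][cH:8][cH:1][cH:2]o1`, which bears C1, C2, C6 and C8, and partner B is `[CH2:4]=[CH:9]c1ccccn1`, which bears C4 and C9.

Partner A is a six-membered ring that holds one ring oxygen and one carbonyl carbon. C2 stands next to the ring oxygen and C6 next to the carbonyl carbon, with C1 and C8 between them. In partner B the vinyl group stands on the pyridine ring: C9 bears that ring, and C4 is the methylene end. Two bonds form, C6-C9 and C2-C4, and they close a new ring through C2, C1, C8, C6, C9 and C4. The ester group stays on as a bridge across that ring, and C8-C1 rises to a double bond, while C9-C4, C6-C8 and C1-C2 drop to single bonds.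

The forecaster mistook C2 for the electron-rich end of partner A and C6 for the electron-poor one, when in this pyrone the reverse is true. It reasoned that the pyridyl ring would pull on the vinyl group and make C4 the more electrophilic end. On the forecaster's premises the strongest contact should be C2 with C4, so that bond was expected to be the further along at the saddle point. The forecaster thought C9 would be held back by the pyridyl group it carries, so C6-C9 should be the longer of the two contacts. The forecaster argued that partner A would have to give up part of its conjugation to react. It judged partner B to be only moderately activated as an alkene conjugated to an aryl ring. From these two points the forecaster inferred a value for the barrier. The forecaster pictured partner A as still largely planar at the saddle point. The forecaster concluded that contacts of the guessed lengths would mark a transition state neither early nor late but central.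

Now for what the calculation does with the same two molecules. It locates a saddle point with a single imaginary frequency of 549i cm-1. How long are the two contacts there? The optimised structure has a C6-C9 distance of 2.48 Å at the transition state, on the way to a C6-C9 distance of 1.58 Å at the product end of the path. The blind forecast of 2.50 Å for C6-C9 at the transition state came out 0.02 Å too long, which counts as a hit. The other new bond stands at a C2-C4 distance of 1.99 Å, on the way to a C2-C4 distance of 1.54 Å at the product end of the path. The blind forecast of 2.18 Å for C2-C4 at the transition state came out 0.19 Å too long.

Lengths are one measure, and electron sharing between the atoms is another. By bond order is meant the Wiberg bond order in the IAO basis, by charge the IAO charge. How far has each forming bond come at that point? The two show a C6-C9 bond order of 0.26 at the transition state and a C2-C4 bond order of 0.50. Which other bonds are on the move? The ring bonds of partner A carry a C8-C1 bond order of 1.47, a C6-C8 bond order of 1.41 and a C1-C2 bond order of 1.29. The vinyl bond of partner B stands at a C9-C4 bond order of 1.41. C6-C9 has made 28% of its change in bond order, and C2-C4 has made 50% of its change in bond order. The two forming bonds have made 39% of their change in bond order on average. The blind forecast that the transition state would be central does not hold: this is an early transition state. Along the path the bonds change in one stage, and along the path C2-C4 changes before C6-C9. The structure has a synchronicity of 0.71 at the transition state.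

Now the energies. Unless something else is named, an energy here is an electronic energy at B3LYP-D3(BJ)/def2-SVP in the gas phase, and a barrier is counted from the separated molecules. For the step as a whole, the calculation has a reaction energy of -24.3 kcal/mol in electronic energy between the separate, relaxed molecules of the two sides at B3LYP-D3(BJ)/def2-SVP in the gas phase. As for the orbitals of the two partners, the gap from the HOMO of partner A to the LUMO of partner B at B3LYP-D3(BJ)/def2-SVP, 5.3 eV, is larger than the gap from the HOMO of partner B to the LUMO of partner A at B3LYP-D3(BJ)/def2-SVP, 4.6 eV.

How high is the climb? Single-point energies on the same structures give a 15.8 kcal/mol barrier in electronic energy above the separated molecules at B3LYP-D3(BJ)/def2-TZVP//B3LYP-D3(BJ)/def2-SVP in the gas phase. A second functional gives an 11.8 kcal/mol barrier in electronic energy above the separated molecules at PBE0-D3(BJ)/def2-TZVP//B3LYP-D3(BJ)/def2-SVP in the gas phase. A third gives an 18.6 kcal/mol barrier in electronic energy above the separated molecules at ωB97X-D/def2-TZVP//B3LYP-D3(BJ)/def2-SVP in the gas phase. Two continuum models round off the survey. Going from the gas phase to a conductor-like polarizable continuum model of acetonitrile at B3LYP-D3(BJ)/def2-SVP, in electronic energy, moves the barrier, counted from the separated molecules, by 1.0 kcal/mol, which counts as about the same. Going from the gas phase to a conductor-like polarizable continuum model of toluene at B3LYP-D3(BJ)/def2-SVP, in electronic energy, moves the barrier, counted from the separated molecules, by 0.4 kcal/mol, which counts as about the same.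

What each partner pays to reach the saddle-point shape is the final question. The 22.1 kcal/mol of electronic energy to distort partner A, the 10.5 kcal/mol of electronic energy to distort partner B and the electronic interaction energy of -20.5 kcal/mol between them add up to the barrier of 12.1 kcal/mol in electronic energy above the separated molecules at B3LYP-D3(BJ)/def2-SVP in the gas phase. The blind forecast of 22.5 kcal/mol for the barrier in electronic energy above the separated molecules at B3LYP-D3(BJ)/def2-SVP in the gas phase came out 10.4 kcal/mol too high.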